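`c1ccc([N+:6](=[CH2:9])[O-:8])cc1.C=CC[CH:7]=[CH2:1]`

Two bonds have to be made here, C9-C1 and O8-C7, and you can read both straight off the reaction as drawn: `c1ccc([N+:6](=[CH2:9])[O-:8])cc1.C=CC[CH:7]=[CH2:1]>>C=CC[C@@H:7]1[O:8][N:6](c2ccccc2)[CH2:9][CH2:1]1`. What else changes in the drawing? C9-N6 drops to a single bond, and C1-C7 drops to a single bond. As drawn, from left to right, this step is a 1,3-dipolar cycloaddition of a nitrone to an alkene. Now look at the product: its ring holds C7, O8, N6, C9 and C1, the phenyl group stays on N6, and the allyl group stands on C7. At the saddle point the reacting atoms form a ring of five atoms, and the shape is endo, with allyl as the reference group.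

Where do the structures come from? The saddle point and the minima on both sides were optimised at B3LYP-D3(BJ)/def2-SVP. Each of the other levels you meet today, M06-2X/6-31G(d), M06-2X/def2-TZVP and ωB97M-V/def2-TZVP, is a single point on those same geometries. So what is open? What barrier does each level give for this one saddle point, and what reaction energy?

You need one convention for what comes next: unless something else is named, barriers are counted from the separated molecules and given in electronic energy, in the gas phase, at B3LYP-D3(BJ)/def2-SVP. Start with the shifts, taking the levels in turn: from B3LYP-D3(BJ)/def2-SVP to M06-2X/6-31G(d)//B3LYP-D3(BJ)/def2-SVP the barrier, counted from the separated molecules, rises by 2.6 kcal/mol; both barriers are in electronic energy in the gas phase. Now swap the basis set of that level: from B3LYP-D3(BJ)/def2-SVP to M06-2X/def2-TZVP//B3LYP-D3(BJ)/def2-SVP the barrier, counted from the separated molecules, rises by 6.7 kcal/mol; both barriers are in electronic energy in the gas phase. Keep that basis set and swap the functional: from B3LYP-D3(BJ)/def2-SVP to ωB97M-V/def2-TZVP//B3LYP-D3(BJ)/def2-SVP the barrier, counted from the separated molecules, rises by 6.2 kcal/mol; both barriers are in electronic energy in the gas phase.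

And the barriers themselves? Level after level on the same structures (the saddle point and the minima on both sides, from B3LYP-D3(BJ)/def2-SVP), the barrier in electronic energy above the separated molecules in the gas phase reads 4.0 kcal/mol at B3LYP-D3(BJ)/def2-SVP, 6.6 kcal/mol at M06-2X/6-31G(d), 10.7 kcal/mol at M06-2X/def2-TZVP and 10.2 kcal/mol at ωB97M-V/def2-TZVP.

Now turn to the two ends of the path. At the level of the geometries, the calculation places the product side at a -39.4 kcal/mol reaction energy at B3LYP-D3(BJ)/def2-SVP in the gas phase, in electronic energy, between the separate, relaxed molecules of the two sides. Next in line stands a -47.1 kcal/mol reaction energy at M06-2X/6-31G(d)//B3LYP-D3(BJ)/def2-SVP in the gas phase, in electronic energy, between the separate, relaxed molecules of the two sides. With the basis set swapped, you get a -39.6 kcal/mol reaction energy at M06-2X/def2-TZVP//B3LYP-D3(BJ)/def2-SVP in the gas phase, in electronic energy, between the separate, relaxed molecules of the two sides. Swapping the functional brings a -40.0 kcal/mol reaction energy at ωB97M-V/def2-TZVP//B3LYP-D3(BJ)/def2-SVP in the gas phase, in electronic energy, between the separate, relaxed molecules of the two sides.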